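How much does the barrier of this step depend on the level of theory?

Let us start with the ring of atoms in which the bonds change: at the saddle point it has six members, and you can find them by their labels in `F[C:8]([CH:5]=[CH2:1])=[CH2:9].C/[N:7]=[CH:4]/C1CC1>>C[N:7]1[CH2:9][C:8](F)=[CH:5][CH2:1][C@H:4]1C1CC1`. Walk around it: C1, C5, C8, C9, N7, C4, and back to C1.

The step drawn here, read from left to right, is a hetero-Diels-Alder reaction of a diene with a heterodienophile.

The diene has its two ends at C1 and C9, and the fluorine sits on the inner carbon C8. The heterodienophile brings the carbon-nitrogen double bond C4-N7, with the cyclopropyl group on C4 and the methyl group on N7. Two bonds form, C1-C4 and C9-N7. C1-C5 drops to a single bond, C8-C9 drops to a single bond, C4-N7 drops to a single bond, and C5-C8 rises to a double bond. The transition state here is the exo one, with the cyclopropyl group as the reference group.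

The saddle point and the minima on both sides were optimised at B3LYP-D3(BJ)/def2-SVP, and every other level in this answer is a single point on those geometries. What does going to each of those levels do to the barrier? How high is the barrier at each level, and what does each one give for the reaction energy?

Before any number, one convention: unless something else is named, barriers are counted from the separated molecules and given in electronic energy, in the gas phase, at B3LYP-D3(BJ)/def2-SVP.

Start with B3LYP-D3(BJ)/6-31G(d), a single point with another basis set. With B3LYP-D3(BJ)/def2-SVP as the reference, B3LYP-D3(BJ)/6-31G(d)//B3LYP-D3(BJ)/def2-SVP moves the barrier, counted from the separated molecules, by no more than 1.0 kcal/mol, in electronic energy in the gas phase: the two values count as about the same.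

Next comes PBE0-D3(BJ)/def2-TZVP, a single point with another functional and another basis set. With B3LYP-D3(BJ)/def2-SVP as the reference, PBE0-D3(BJ)/def2-TZVP//B3LYP-D3(BJ)/def2-SVP gives a barrier, counted from the separated molecules, that is 1.2 kcal/mol higher, in electronic energy in the gas phase.

Now the barriers themselves. Level after level on the same structures (the saddle point and the minima on both sides, from B3LYP-D3(BJ)/def2-SVP), the barrier in electronic energy above the separated molecules in the gas phase reads 21.1 kcal/mol at B3LYP-D3(BJ)/def2-SVP, 22.1 kcal/mol at B3LYP-D3(BJ)/6-31G(d) and 22.3 kcal/mol at PBE0-D3(BJ)/def2-TZVP.

What about the energy of the whole step, from the two starting molecules to the product? The optimised structures give a reaction energy of -31.4 kcal/mol at B3LYP-D3(BJ)/def2-SVP in the gas phase, in electronic energy, between the separate, relaxed molecules of the two sides. The single point with the other basis set gives a reaction energy of -29.9 kcal/mol at B3LYP-D3(BJ)/6-31G(d)//B3LYP-D3(BJ)/def2-SVP in the gas phase, in electronic energy, between the separate, relaxed molecules of the two sides. The remaining single point gives a reaction energy of -34.6 kcal/mol at PBE0-D3(BJ)/def2-TZVP//B3LYP-D3(BJ)/def2-SVP in the gas phase, in electronic energy, between the separate, relaxed molecules of the two sides.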